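Let us start at the board with the step as drawn: `Clc1ccc([N:5]=[N+:1]=[N-:9])cc1.FC(F)C[C:7]#[CH:2]>>FC(F)C[c:7]1[n:9][n:1][n:5](-c2ccc(Cl)cc2)[cH:2]1`. The forecaster thought that neither molecule looked strongly activated. The step drawn here, read from left to right, is a 1,3-dipolar cycloaddition of an azide to an alkyne. Partner A is `[N-:9]=[N+:1]=[N:5]c1ccc(Cl)cc1`, which bears N1, N5 and N9, and partner B is `[CH:2]#[C:7]CC(F)F`, which bears C2 and C7.

Let us read the drawing slowly. N5 carries the para-chlorophenyl ring, N1 stands in the middle of the three nitrogens and N9 is the terminal nitrogen. N1 bears the formal positive charge and N9 the formal negative one. C2 is the terminal alkyne carbon with its hydrogen, and C7 is the internal carbon with the difluoroethyl group. Two bonds form, N5-C2 and N9-C7. On the product side the three nitrogens and the two carbons stand in one ring of five atoms, with the aryl group on N5 and the difluoroethyl group on C7, and C2 keeps its hydrogen.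

Now we retrace the forecast. The forecaster reasoned that the chlorophenyl group should lower the orbitals of the azide only a little. The difluoroethyl group should withdraw only weakly from the alkyne. It expected little help from charge transfer, and it judged that neither group should ease the climb. From this it guessed one figure for the barrier above the complex of the two molecules.

The forecaster reasoned that C2 should be the more electrophilic end of the alkyne and N5 the more nucleophilic end of the azide. It expected N5-C2 to be the shorter forming bond at the transition state. N9-C7 should be the longer one because the substituent on C7 and the bending of N9 should hold it back. The forecaster judged that both forming bonds would still be long at that point. It expected the azide to be only partly bent and the alkyne only slightly distorted. It concluded that the transition state should be early, and that the exothermic ring formation should pull it toward the reactant side.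

We turn to the calculation and begin with the frontier orbitals. For partner A it places the HOMO of partner A at -6.4 eV at B3LYP-D3(BJ)/def2-SVP and the LUMO of partner A at -1.3 eV at B3LYP-D3(BJ)/def2-SVP. For partner B we read the HOMO of partner B at -7.8 eV at B3LYP-D3(BJ)/def2-SVP and the LUMO of partner B at 0.7 eV at B3LYP-D3(BJ)/def2-SVP. Crossing the two pairs, the gap from the HOMO of partner A to the LUMO of partner B at B3LYP-D3(BJ)/def2-SVP, 7.1 eV, is larger than the gap from the HOMO of partner B to the LUMO of partner A at B3LYP-D3(BJ)/def2-SVP, 6.5 eV.

Next comes the saddle point that joins the complex to the product. The calculation locates it with a single imaginary frequency of 401i cm-1, and the path has a single stage. How high does it stand? One convention comes before the answer: unless the sentence names something else, read every energy as electronic energy at ωB97M-V/def2-TZVP on geometries from B3LYP-D3(BJ)/def2-SVP in the gas phase and every barrier as measured from the complex of the two partners. Keeping the structures of the saddle point and of the minima on both sides as B3LYP-D3(BJ)/def2-SVP gave them, the barrier in electronic energy above the complex of the two partners in the gas phase is 19.3 kcal/mol at B3LYP-D3(BJ)/def2-SVP, 18.2 kcal/mol at B3LYP-D3(BJ)/6-31G(d), 21.5 kcal/mol at B3LYP-D3(BJ)/def2-TZVP, 19.0 kcal/mol at PBE0-D3(BJ)/def2-SVP and 23.8 kcal/mol at ωB97M-V/def2-TZVP. The blind forecast of 22.0 kcal/mol for the barrier in electronic energy above the complex of the two partners at ωB97M-V/def2-TZVP//B3LYP-D3(BJ)/def2-SVP in the gas phase came out 1.8 kcal/mol too low, which counts as a hit. Across the whole path we then have a reaction energy of -69.4 kcal/mol at ωB97M-V/def2-TZVP//B3LYP-D3(BJ)/def2-SVP in the gas phase, in electronic energy, between the minima at the two ends of the path.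

Now the geometry of the saddle point, bond by bond. At the nitrogen with the aryl ring, the optimised structure has N5-C2 measuring 2.20 Å at the transition state, and the forecast of 2.15 Å for N5-C2 came out 0.05 Å too short, which counts as a hit. At the alkyne carbon with the substituent, we find N9-C7 measuring 2.16 Å. The forecast of 2.30 Å for N9-C7 came out 0.14 Å too long, which counts as a hit. For scale we look at the closed ring, with N5-C2 measuring 1.36 Å at the product end of the path and N9-C7 measuring 1.37 Å. We turn back to the motion at the saddle point: N5-C2 makes up 32% of the stretching of the two forming bonds in the imaginary mode, and N9-C7 makes up 68% of the stretching of the two forming bonds in the imaginary mode.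

We need one more yardstick at this stage: by bond order is meant the Wiberg bond order in the IAO basis, by charge the IAO charge, at B3LYP-D3(BJ)/def2-SVP. On that scale the two forming bonds show a bond order of 0.27 for N5-C2 at the transition state and a bond order of 0.30 for N9-C7. Along the azide and the alkyne, the same structure shows a bond order of 1.43 for N5-N1, a bond order of 2.10 for N1-N9 and a bond order of 2.53 for C2-C7. Measured against both ends of the path, N5-C2 stands at 22% of its change in bond order, and N9-C7 stands at 23% of its change in bond order. Then the two forming bonds have made 22% of their change in bond order on average, with a synchronicity of 0.98 at the transition state. Where on the path does the saddle point stand? The blind forecast that the transition state would be early holds: the transition state is early.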